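`[CH2:6]=[S+:7][O-:1].CO/[CH:8]=[CH:2]/C=O`

Start with the five-membered ring of atoms in which the bonds change, C6, S7, O1, C2 and C8, and keep your eye on them through the reaction as drawn: `[CH2:6]=[S+:7][O-:1].CO/[CH:8]=[CH:2]/C=O>>CO[C@@H:8]1[CH2:6][S:7][O:1][C@H:2]1C=O`. The step drawn here, read from left to right, is a 1,3-dipolar cycloaddition of a sulfine (a thiocarbonyl oxide) to an alkene. What do you have on the left? In the sulfine, the methylene carbon C6 is double-bonded to S7, and S7 carries O1, with a formal plus charge on S7 and a formal minus charge on O1. Its partner is an alkene with a C8-C2 double bond. What sits on that bond? C8 bears a methoxy group and C2 bears a formyl group, and the two stand trans across it. And on the right? You find one neutral molecule, a saturated ring with sulfur and oxygen joined inside it. Which bonds are new? C6-C8 forms, and O1-C2 forms. Which bonds give way? The double bond C6-S7 drops to a single bond, and the double bond C8-C2 drops to a single bond. C8 and C2 are stereocentres in the product, as drawn. Geometries, harmonic frequencies and energies are all computed at B3LYP-D3(BJ)/def2-SVP in the gas phase; for both reaction energies the reactant side's energy is taken off the product side's: a difference between the separate, relaxed molecules of the two sides; in this class two molecules become one. This step's reaction energy: -33.4 kcal/mol in electronic energy, -29.3 kcal/mol with zero-point energy; the correction is +4.1 kcal/mol. The correction is a change in zero-point energy, the energy that every vibration keeps even at absolute zero: two molecules end as one, so free motion has turned into further vibrations, and the product side holds more zero-point energy. Class aside, over 22,029 computed steps in which two molecules become one, none larger than 28 non-hydrogen atoms, the median correction is +4.5 kcal/mol, four in five from +3.4 kcal/mol to +5.6 kcal/mol; without a class to go by, the estimate is the electronic reaction energy plus 4.5 kcal/mol, give or take 1.1 kcal/mol. That margin comes from the classes counted, most of them cycloadditions, and holds less often outside them. Among 512 counted steps of this class the median correction is +4.7 kcal/mol; +4.3 kcal/mol to +5.1 kcal/mol holds four in five; this step lies under that range. The class's rule gives a further step's reaction energy with zero-point energy as its electronic reaction energy plus 4.7 kcal/mol, give or take 0.4 kcal/mol, as far as that range reaches from the median; both margins are on the correction between the two kinds of energy, neither on the level's own error. Worked on this step, the rule by the count of molecules gives -28.9 kcal/mol; computed: -29.3 kcal/mol; 0.4 kcal/mol apart, inside the count's margin of 1.1 kcal/mol. The class's rule yields -33.4 kcal/mol plus 4.7 kcal/mol, that is -28.7 kcal/mol, and leaves 0.6 kcal/mol to the computed -29.3 kcal/mol: outside the class's margin of 0.4 kcal/mol; here the coarser rule comes nearer. A basis as small as def2-SVP describes oxidised sulfur poorly. B3LYP-D3(BJ)/def2-SVP puts this step's electronic reaction energy too low: on the same geometries ωB97M-V/def2-TZVP gives -25.4 kcal/mol.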